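`[CH2:2]=[N+:6]=[N-:8].CC(=O)[C:7]1=[CH:1]C(=O)C=CC1=O>>CC(=O)[C@@:7]12C(=O)C=CC(=O)[C@@H:1]1[CH2:2][N:6]=[N:8]2`

`[CH2:2]=[N+:6]=[N-:8].COC(=O)[C:7]1=[CH:1]C(=O)C=CC1=O>>COC(=O)[C@@:7]12C(=O)C=CC(=O)[C@@H:1]1[CH2:2][N:6]=[N:8]2`

The pair shown is made of two reactions of a single class: from left to right as drawn, a 1,3-dipolar cycloaddition of a diazo compound to an alkene each time.

One group separates the two members: C7 bears an acetyl group in the acetyl member and a methoxycarbonyl group in the methoxycarbonyl member. Each group is bonded to C7 through its carbonyl carbon, and the two differ beyond that carbon, where the acetyl group carries a methyl group and the methoxycarbonyl group a methoxy group. On the left-hand side of each reaction stand two separate molecules. One is the diazo compound, with the methylene carbon C2 bonded to N6 and N6 to the terminal N8, a positive formal charge on N6 and a negative one on N8. The other is a six-membered ring with two ring carbonyl groups and two carbon-carbon double bonds, one of which is C1-C7; C1 bears a hydrogen. On the right-hand side of each reaction stands a single molecule. It has two new bonds, C2-C1 and N8-C7, and these close a five-membered ring of C1, C2, N6, N8 and C7, which shares C1-C7 with the six-membered ring. No link between two atoms is gone: C2-N6 drops to a single bond, C1-C7 drops to a single bond, and the formal charges are absent. The changed group stands on C7 on both sides, directly on an atom whose bonds change.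

The same structures, those optimised in the gas phase, are used in both media; the level B3LYP-D3(BJ)/def2-SVP and electronic energy are common to the four reaction energies; two reaction energies within 1.0 kcal/mol of each other are too close to call; otherwise the more negative one is named as the lower; either member's reaction energy is a difference between the separate, relaxed molecules of the two sides: right-hand side less left-hand side.

The acetyl member's reaction energy in the gas phase amounts to -29.1 kcal/mol, the methoxycarbonyl member's to -27.0 kcal/mol, so that the acetyl member lies 2.1 kcal/mol lower.

The reaction energies in a conductor-like polarizable continuum model of toluene are -29.5 kcal/mol (the acetyl member) and -27.7 kcal/mol (the methoxycarbonyl member); the two differ by 1.8 kcal/mol, with the acetyl member the lower.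

The difference, the methoxycarbonyl member's reaction energy less the acetyl member's, is itself a reaction energy: that of a formal exchange, the methoxycarbonyl member's reaction run forwards and the acetyl member's run backwards.

Between the gas phase and the conductor-like model of toluene the shifts in reaction energy are -0.4 kcal/mol for the acetyl member, -0.7 kcal/mol for the methoxycarbonyl member: the difference goes from +2.1 kcal/mol to +1.8 kcal/mol, a change of 0.3 kcal/mol.

The count for this class covers 132 pairs built from 150 reactions: 0.3 kcal/mol is the median size of a difference's change, 0.9 kcal/mol that of a reaction energy's shift; in eight pairs out of ten the change is 0.7 kcal/mol or less; 92 pairs can be ranked in the gas phase, and in the conductor-like model of toluene the ranking is unchanged in 88, reversed in none and lost, as too close, in 4; this pair was itself counted.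

For a pair of the class that was not counted, estimate the difference in the conductor-like model of toluene by the one in the gas phase; eight times out of ten the two lie within 0.7 kcal/mol; the ranking is kept in 88 of 92 ranked pairs; single reaction energies are shifted at least twice as much, 0.9 kcal/mol against 0.3 kcal/mol in the median; whether the continuum model is right in itself, these counts do not say.

For this pair the rule is off by 0.3 kcal/mol, a miss within the 0.7 kcal/mol that covers eight pairs in ten; and the acetyl member keeps the lower reaction energy from the gas phase to the conductor-like model of toluene.

How often such an estimate holds was counted on some computed cases of the class; for further cases it may hold less often.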